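Question: how high is the barrier of the step `n1[c:8]([Cl:3])c(nc(N)c1C(=O)N=C(N)N)OC.C1[NH:2]CCC1>>NC(=NC(c1n[c:8](c(OC)nc1N)[NH+:2]1CCCC1)=O)N.[Cl-:3]`, and which number does "the barrier" stand for?

Two bonds change: C8-N2 forms and C8-Cl3 breaks. The substrate has a six-membered ring with two ring nitrogens, and this ring carries a methoxy group, an amino group, a side chain joined through a carbonyl group, and chlorine. C8 bears Cl3 and is bonded to a ring nitrogen and to the ring carbon with the methoxy group. The pyrrolidine is a saturated five-membered ring with one nitrogen. N2 is that nitrogen and bears one hydrogen. In the product N2 keeps this hydrogen, carries a positive formal charge and is bonded to C8, and Cl3 is a chloride ion. As drawn, the step is an attack by a neutral amine on a chlorine-bearing heteroaryl carbon.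

How high is the saddle point? In which kind of energy, and from which zero? Where does the step lead?

To fix the terms, numbers mean gas-phase electronic energy, counted from the separated molecules, except where stated. Both geometries and energies stem from OrbMol v2, which is a neural network potential.

Bare electronic energy comes first: the calculation gives the step a barrier of 22.2 kcal/mol in electronic energy above the separate molecules. The path started from one starting conformer.

The next kind is free energy, with low modes treated after Grimme. That treatment places each vibration between an oscillator and a free rotor, and the softer the vibration, the closer to the rotor. In this kind of energy the step has a barrier of 37.1 kcal/mol in free energy (Grimme's treatment of low modes, 1 atm and 298 K) above the separated molecules. In free energy, the barrier from the separate molecules stands 14.9 kcal/mol above its value in electronic energy.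

From where is the barrier counted? The substrate and the pyrrolidine offer two zeros: the two molecules apart, or the two as a pair. The electronic barrier is 7.8 kcal/mol higher from the partners' complex than from the isolated molecules. For the pair, the computation returns a barrier of 30.0 kcal/mol in electronic energy above the partners' complex. In free energy, the pair has a barrier of 31.7 kcal/mol in free energy above the partners' complex.

The step shows a -16.1 kcal/mol reaction energy in electronic energy between the path's two minima, with the products together as an ion pair (counted from the reactants' complex, not from the separate molecules). The potential aims to copy ωB97M-V with def2-TZVPD. The energy of the saddle point was lowered by three tenths of a kcal/mol, a correction fitted to DFT on related steps.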